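Groups at the reacting atoms, as drawn in `O=[c:3]1[o:9][n:5][c:8](-[c:6]2ccc(C3CC3)cc2)[o:4]1>>O=[C:3]=[O:9].c1c[c:6]([N:5]=[C:8]=[O:4])ccc1C1CC1`: C8 carries an aryl group, attached through the benzene carbon C6, and that benzene ring has a cyclopropyl group on the carbon opposite C6. Every other position on the benzene ring holds hydrogen. C3 is a carbonyl carbon: it holds an exocyclic oxygen by a double bond and is also bonded to the ring oxygens O4 and O9. N5 bears no substituent at all; its only neighbours are O9 and C8. Going round the heterocycle gives C3, O9, N5, C8, O4 and back to C3. That heterocycle is a five-membered ring. On the right of the arrow stand carbon dioxide, `O=C=O`, and the isocyanate `O=C=Nc1ccc(C2CC2)cc1`, which still has the cyclopropyl group on its benzene ring.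

As drawn, from left to right, this step is a loss of carbon dioxide from a dioxazolone to an isocyanate (the Lossen type).

Now the bond count, straight from the two sides of the arrow. One bond forms and three break. N5-O9 breaks and C3-O4 breaks, so C3 leaves the heterocycle with O9 and its exocyclic oxygen, and those three atoms are the carbon dioxide. O9-C3 rises to a double bond. C6-C8 breaks and C6-N5 forms, so the aryl group ends on nitrogen. C8-O4 rises to a double bond.

Atom by atom, for my own checking: C8 starts bonded to C6, N5 and O4 and ends bonded to N5 and O4 alone. N5 starts with C8 and O9 as neighbours and ends with C8 and C6. C6 swaps one neighbour, C8, for another, N5, and keeps its two benzene ring neighbours. C3 starts with three oxygens and ends with two. The chain of the isocyanate then reads C6, N5, C8, O4. None of the bonds inside the cyclopropyl group or the benzene ring is on the list of changing bonds, and the whole aryl group travels as one unit from C8 to N5.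

How far a bond has come means the share that it has made of its change in Wiberg bond order between the path's two ends; energies are electronic, at B3LYP-D3(BJ)/def2-SVP, in the gas phase, counted from the minimum at the reactant end of the path. The step has a barrier of 41.8 kcal/mol and a reaction energy of -44.8 kcal/mol. The saddle point in numbers: C6-N5 2.12 Å (bond order 0.19), C6-C8 1.52 Å (bond order 0.85), N5-O9 1.96 Å (bond order 0.34) and C3-O4 2.03 Å (bond order 0.26). On the mean the four forming and breaking bonds have come 45% of their way at the saddle point; the 65 steps of its class computed alike show a median of 45%, eight of ten between 44% and 46%: this step lies at that median. Of these steps the half with a reaction energy of -46.0 kcal/mol or under has its saddle points at a median of 45%, the other half at 46%: within a point of each other: in this class the two halves do not part; this step is of the less downhill half. Three classes, computed alike and ordered by their median reaction energies, each with that median and, behind it, the median of how far the bonds have come at its saddle points: this step's class, 65 steps: -46.0 kcal/mol, 45%; a [3,3]-sigmatropic rearrangement of an allylic imidate to an amide (the Overman type), 90 steps: -19.1 kcal/mol, 45%; a [1,7]-sigmatropic hydrogen shift, 67 steps: -3.7 kcal/mol, 49%. A next step of this step's class has one point to allow for around the class's median: eight of ten or more of its steps keep within that.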